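Student: Which bonds have to change when this nitrone meets this alkyne, and how far have they come at the saddle point?

Tutor: Two bonds have to be made in `C/[N+:6]([O-:2])=[CH:9]/c1ccccc1Cl.FC(F)(F)[C:3]#[CH:8]>>C[N:6]1[O:2][CH:8]=[C:3](C(F)(F)F)[C@H:9]1c1ccccc1Cl`: C9-C3 and O2-C8. The step drawn here, read from left to right, is a 1,3-dipolar cycloaddition of a nitrone to an alkyne.

Neither side of the arrow shows a bond that is lost outright, so the other changes are changes of order between atoms that stay joined. C9-N6 drops to a single bond: on the left it is the double bond of the nitrone, and on the right it is a single bond in the new ring. C3-C8 drops to a double bond, from the triple bond of the alkyne. N6 and O2 are joined by a single bond as drawn on both sides. What the drawing does show there is a change of formal charges: in the nitrone N6 carries a plus charge and O2 a minus charge, and in the product both atoms are neutral.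

Now let us read what sits on each reacting atom. Start with the nitrone. N6 bears a methyl group as well as O2, and it is joined to C9. C9 carries one hydrogen and a phenyl ring with a chlorine at the ortho position, on the ring carbon right next to the one attached to C9. Turn to the alkyne, which is a terminal one. C3 bears the trifluoromethyl group and C8 bears a hydrogen. The new bonds therefore join C9, with its aryl group, to C3, with its trifluoromethyl group, and they join the oxygen O2 to the hydrogen-bearing end C8.

In the product, N6, O2, C8, C3 and C9 make up a five-membered ring. Going round it, N6 is bonded to O2, O2 to C8, C8 to C3 by the double bond, C3 to C9, and C9 back to N6. Every group stays where it was: the methyl group on N6, the trifluoromethyl group on C3, a hydrogen on C8, and a hydrogen and the aryl group on C9, which is a stereocentre as drawn. At the saddle point of this step the reacting atoms form a ring of five atoms: C9, C3, C8, O2 and N6.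

At B3LYP-D3(BJ)/def2-SVP in the gas phase: electronic energies, counted from the complex of the two partners; a bond's progress is the share made of its change in Wiberg bond order between the path's two ends. The barrier comes to 14.3 kcal/mol, the reaction energy to -43.2 kcal/mol. The saddle point in numbers: C9-C3 2.30 Å (bond order 0.28) and O2-C8 1.98 Å (bond order 0.38). At the saddle point the two forming bonds have come 31% of their way on the mean; its class, 223 steps computed alike, has a median of 31%, with eight of ten from 28% to 33%: this step lies inside that span. Halved at the median of their reaction energies, -43.3 kcal/mol, these steps show a median of 29% at the saddle points of the more downhill half and of 32% in the other half: in this class the bonds have come less far at the saddle points of the more downhill steps; this step is of the less downhill half. Three classes computed alike, in the order of their median reaction energies, each with that median and with the median of how far the bonds have come at its saddle points: this step's class, 223 steps: -43.3 kcal/mol, 31%; a transfer of two hydrogens from an amine borane to a carbonyl group, 97 steps: -15.3 kcal/mol, 38%; a [1,5]-sigmatropic hydrogen shift, 508 steps: -3.4 kcal/mol, 49%. A next step of this step's class has 3 points to allow for around the class's median: eight of ten or more of its steps keep within that; less far the more downhill that next step is.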